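`O=[C:4]=[CH2:3].C1C[CH:9]=[CH:5]O1>>O=[C:4]1[CH2:3][C@H:5]2OCC[C@@H:9]12` As drawn, a ketene meets the ring double bond of a five-membered cyclic enol ether, and a four-membered ketone ring is closed onto the oxygen ring. Two bonds form, C3-C5 and C4-C9. Which atom's charge turns negative by the largest amount on the way to the transition state: the carbonyl carbon of the ketene, its methylene carbon, or a carbon of the enol ether double bond?

The ketene is `O=[C:4]=[CH2:3]`, the enol ether `C1C[CH:9]=[CH:5]O1`, and the bicyclic ketone `O=[C:4]1[CH2:3][C@H:5]2OCC[C@@H:9]12`. In the calculation, where the path begins, the two partners lie side by side in one complex.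

In e, and in the order reactant end of the path, transition state, product end, the labelled atoms bear these IAO charges, at B3LYP-D3(BJ)/def2-SVP: C3 -0.52, -0.46, -0.34; C4 0.44, 0.30, 0.38; C9 -0.25, -0.19, -0.19; C5 0.06, 0.19, 0.09. C4 is the central carbon of the ketene, joined to the oxygen and to the methylene group, and on the way to the transition state C4 has become more negative by 0.14 e: the largest such shift among the labelled atoms. C5 is the alkene carbon bonded to the ring oxygen of the enol ether, and the largest shift toward positive charge among the labelled atoms on the way to the transition state is C5's: 0.13 e.

Bond by bond, the Wiberg order (IAO basis, at B3LYP-D3(BJ)/def2-SVP) at the reactant end of the path, the transition state, the product end: C3-C5 0.00, 0.22, 0.97; C4-C9 0.01, 0.72, 0.94; C3-C4 1.76, 1.45, 0.96; C9-C5 1.81, 1.14, 0.96. C4-C9 joins the carbonyl carbon to the alkene carbon that bears the ring methylene group, while C3-C5 joins the ketene methylene carbon to the carbon next to the ring oxygen; of the bonds that form or break, C4-C9, which forms, has come furthest at the transition state, 76% of its change in bond order, and C3-C5, which forms, least, 23%. The transition state has a single imaginary frequency of 109i cm-1; of the stretching of the two forming bonds in that mode C3-C5 makes up the largest share, 75%. The Wiberg orders of an atom's own changing bonds, summed at the reactant end of the path, then at the transition state, then at the product end: C4 (C4-C9 and C3-C4): 1.77, 2.17, 1.90, with its highest value at the transition state; C5 (C3-C5 and C9-C5): 1.81, 1.36, 1.93, with its lowest value at the transition state. For the closure of the four-membered ring at C4 and C5 the calculation finds a barrier in electronic energy above the separated molecules at ωB97M-V/def2-TZVP//B3LYP-D3(BJ)/def2-SVP in the gas phase that comes to 15.7 kcal/mol.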